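The first thought on seeing the two structures would be to ask which double bond of the ester should react. The step in question is `C=CC(=O)OC[CH:8]=[CH2:3].FC(F)(F)[C:2](=[O:6])[O:7][OH:10]>>C=CC(=O)OC[C@H:8]1[CH2:3][O:10]1.FC(F)(F)[C:2]([OH:6])=[O:7]`. The step drawn here, read from left to right, is an epoxidation of an alkene by a peracid (the Prilezhaev reaction). Partner A is `[CH2:3]=[CH:8]COC(=O)C=C`, which bears C3 and C8, and partner B is `[O:6]=[C:2]([O:7][OH:10])C(F)(F)F`, which bears C2, H10, O6, O7 and O10. Partner A holds two carbon-carbon double bonds: one in the acrylate part, next to the carbonyl group, and one at the allyl end, between C8 and C3. Partner B holds a chain of two oxygens, O7 and O10, with H10 on the outer one, and its carbon C2 carries the trifluoromethyl group. As drawn, C3-O10 and C8-O10 form, and C3-C8 drops to a single bond. O10-O7 and O10-H10 break, and H10-O6 forms. O7-C2 rises to a double bond, and C2-O6 drops to a single bond. The product `C=CC(=O)OC[C@H]1CO1` holds a three-membered ring of two carbons and one oxygen and keeps the acrylate double bond. The second product is `O=C(O)C(F)(F)F`.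

The forecaster reasoned that the allyl double bond would act as an unconjugated monosubstituted alkene. The ester oxygen one carbon away should withdraw electron density inductively, and that should raise the barrier slightly. The trifluoromethyl group should make O10 strongly electrophilic, and the departing carboxylate should be a very good leaving group, which was expected to lower the barrier considerably. The forecaster concluded that a balance of the two influences would fix the barrier. For the geometry, the forecaster reasoned that C8 would stabilise developing positive charge better and that C8-O10 would stay stretched at the saddle point. O10-O7 should be stretched there too and should remain far from broken. The forming bonds should still be long at that point. The forecaster assumed that the strong electrophile and the mildly deactivated alkene would pull in opposite directions, and it concluded that the transition state would stand centrally between reactant and product.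

Turning to the calculation, unless the sentence names something else, read every energy as electronic energy at ωB97M-V/def2-TZVP on geometries from B3LYP-D3(BJ)/def2-SVP in the gas phase and every barrier as measured from the separated molecules. Across the whole step the calculation gives a -53.0 kcal/mol reaction energy at ωB97M-V/def2-TZVP//B3LYP-D3(BJ)/def2-SVP in the gas phase, in electronic energy, between the separate, relaxed molecules of the two sides. On the geometries optimised at B3LYP-D3(BJ)/def2-SVP, the saddle point's and those of the minima on both sides, the barrier in electronic energy above the separated molecules in the gas phase comes to 5.1 kcal/mol at B3LYP-D3(BJ)/def2-SVP, 3.1 kcal/mol at B3LYP-D3(BJ)/6-31G(d), 18.1 kcal/mol at M06-2X/6-311+G(d,p), 21.4 kcal/mol at M06-2X/def2-TZVP and 17.3 kcal/mol at ωB97M-V/def2-TZVP. The blind forecast of 12.0 kcal/mol for the barrier in electronic energy above the separated molecules at ωB97M-V/def2-TZVP//B3LYP-D3(BJ)/def2-SVP in the gas phase proved 5.3 kcal/mol too low. Splitting the saddle point into its partners, the electronic distortion energy of partner B at B3LYP-D3(BJ)/def2-SVP in the gas phase, 23.9 kcal/mol, is larger than that of partner A, 2.0 kcal/mol. Against these costs stands an electronic interaction energy of -20.8 kcal/mol between the two distorted partners at the transition state at B3LYP-D3(BJ)/def2-SVP in the gas phase. Among the frontier orbitals, the gap from the HOMO of partner A to the LUMO of partner B at B3LYP-D3(BJ)/def2-SVP, 5.6 eV, is smaller than the gap from the HOMO of partner B to the LUMO of partner A at B3LYP-D3(BJ)/def2-SVP, 7.2 eV.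

The saddle point has a single imaginary frequency of 390i cm-1. In the optimised structure the two carbon-oxygen contacts come to C3-O10 measuring 2.11 Å at the transition state and C8-O10 measuring 2.12 Å. The forecast of 2.20 Å for C8-O10 proved 0.08 Å too long, which counts as a hit. The oxygen-oxygen link runs from O10-O7 measuring 1.43 Å at the reactant end of the path to O10-O7 measuring 1.81 Å at the transition state. The forecast of 1.85 Å for O10-O7 proved 0.04 Å too long, which counts as a hit. For the migrating hydrogen the structure shows O10-H10 measuring 1.00 Å and H10-O6 measuring 1.77 Å.

For the bonds themselves, bond orders are Wiberg bond orders in the IAO basis, at B3LYP-D3(BJ)/def2-SVP. The transition state carries C3-O10 with a bond order of 0.30 at the transition state, C8-O10 with a bond order of 0.27 and O10-O7 with a bond order of 0.53. The two bonds to the hydrogen stand at O10-H10 with a bond order of 0.75 and H10-O6 with a bond order of 0.10. Along the path the bonds change in one stage. C3-O10 stands at 31% of its change in bond order at the transition state, and C8-O10 stands at 28% of its change in bond order. O10-O7 stands at 46% of its change in bond order. The several forming and breaking bonds have made 25% of their change in bond order on average. The blind forecast that the transition state would be central does not hold: the transition state is early.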